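`C/[N:7]=[CH:2]/[C:9](Cl)=[CH:8]\[O:3][SiH:4](C)C`

N7-Si4 forms and O3-Si4 breaks in `C/[N:7]=[CH:2]/[C:9](Cl)=[CH:8]\[O:3][SiH:4](C)C>>C[N:7](/[CH:2]=[C:9](/Cl)[CH:8]=[O:3])[SiH:4](C)C`. As drawn, from left to right, this step is a 1,5-shift of a silyl group from oxygen to nitrogen.

What is the reactant? It is an open chain that runs from N7 through C2, C9 and C8 to O3. N7 is the nitrogen of an imine: it carries a methyl group and is double-bonded to C2, which carries one hydrogen. C9 carries a chlorine atom and is double-bonded to C8, which carries one hydrogen and O3. O3 is an enol oxygen, and it holds Si4, which carries one hydrogen and two methyl groups.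

What happens along the chain between the two ends? N7-C2 drops to a single bond, C2-C9 rises to a double bond, C9-C8 drops to a single bond, and C8-O3 rises to a double bond.

What is the product? It is an aldehyde with O3 as its carbonyl oxygen, and an enamine whose nitrogen N7 now bears Si4 beside its methyl group and C2.

Electronic energies in the gas phase, barriers from the reactant at its lowest located minimum; both levels on geometries from B3LYP-D3(BJ)/def2-SVP. 6.1 kcal/mol at M06-2X/def2-TZVP, 5.1 kcal/mol at ωB97M-V/def2-TZVP: this step's barrier moves by -1.0 kcal/mol between the two. The 64 steps of its class computed alike show -1.2 kcal/mol in the median for that change, eight of ten between -1.8 kcal/mol and -0.7 kcal/mol: this step lies inside that span. For a next step of this class computed alike, add the class's median to its barrier at M06-2X/def2-TZVP and allow 0.6 kcal/mol either way for the barrier at ωB97M-V/def2-TZVP: eight of ten or more of the counted steps lay inside. This step itself: 6.1 kcal/mol at M06-2X/def2-TZVP against 5.1 kcal/mol at ωB97M-V/def2-TZVP, 1.0 kcal/mol apart; with the median added 4.9 kcal/mol, 0.2 kcal/mol apart: within the allowance. This step is one of the 64 steps counted.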